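What does this ylide do with the bromoalkyne, and how high is the barrier for it?

Begin with the groups as drawn, on the atoms that react and next to them: `C/[N+:1]([CH2-:5])=[CH:4]\[C:8](C)=O.C[C:9]#[C:2]Br>>C[N:1]1[CH2:5][C:9](C)=[C:2](Br)[C@H:4]1[C:8](C)=O`. As drawn, from left to right, this step is a 1,3-dipolar cycloaddition of an azomethine ylide to an alkyne.

Take the ylide. Its three-atom unit runs C5, N1, C4. C5 is a methylene end, with two hydrogens and a formal negative charge, and it is bonded to N1. N1 carries the formal positive charge, a methyl group and a double bond to C4. C4 bears one hydrogen and an acetyl group, whose carbonyl carbon is C8; C8 holds a methyl group and the carbonyl oxygen. One end of the unit therefore has hydrogens alone beside N1, and the other end has a ketone carbonyl attached directly.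

Now the alkyne. It offers two atoms, C2 and C9, joined by a triple bond. C2 carries bromine and C9 carries a methyl group. Neither alkyne carbon has a hydrogen.

Pair the atoms as the labels do: C4 meets C2, and C5 meets C9. So C4-C2 forms and C5-C9 forms. These two new carbon-carbon bonds link the acetyl-bearing end to the bromine-bearing carbon, and the methylene end to the methyl-bearing carbon. C2-C9 goes from triple to double, and N1-C4 from double to single, in the same step.

The product holds a new five-membered ring of N1, C5, C9, C2 and C4, with its double bond between C2 and C9. N1 now bears no formal charge, and C4 is a stereocentre carrying hydrogen, the acetyl group, N1 and C2.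

Electronic energies in the gas phase, barriers from the separated molecules; both levels on geometries from B3LYP-D3(BJ)/def2-SVP. From M06-2X/def2-TZVP to ωB97M-V/def2-TZVP this step's barrier goes from 7.3 kcal/mol to 6.1 kcal/mol: by -1.2 kcal/mol. For that change the class's median is -0.6 kcal/mol over 49 steps computed alike; eight of ten lie between -1.1 kcal/mol and -0.4 kcal/mol; this step lies under the lower end of that span. For a next step of this class computed alike: add the class's median to the barrier at M06-2X/def2-TZVP and allow for 0.5 kcal/mol: so near the sum came to the barrier at ωB97M-V/def2-TZVP in eight of ten or more of these steps. Held against this step: the sum, 6.7 kcal/mol, lies 0.6 kcal/mol from the barrier at ωB97M-V/def2-TZVP, 6.1 kcal/mol: outside the allowance.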